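`CCC[Se:5]C.C[C:4](=[O:2])[O:1][OH:8]`

Se5 in `CCC[Se:5]C` bears two carbon groups, a propyl chain and a methyl group. The other reactant, `C[C:4](=[O:2])[O:1][OH:8]`, is peracetic acid: C4 carries a methyl group, a double bond to O2 and a single bond to O1, while O1 is joined to O8, and O8 bears H8. The product side holds the selenoxide `CCC[Se@:5](C)=[O:8]` and acetic acid `C[C:4]([OH:2])=[O:1]`. As drawn, from left to right, this step is an oxidation of a selenide to the selenoxide by a peracid.

Two bonds are new on the product side: Se5-O8 forms, and H8-O2 forms. Two bonds are gone: O8-O1 breaks, and O8-H8 breaks. O8 passes from O1 to Se5, and H8 passes from O8 to O2. In the selenoxide, Se5 carries O8 through a drawn double bond, next to its propyl chain and its methyl group, and the drawing specifies the configuration at this selenium atom. At C4 the drawn bonds to the two oxygen atoms exchange their character: C4-O2 drops to a single bond, and O1-C4 rises to a double bond. O2 is the hydroxyl oxygen of the acetic acid, and O1 is its carbonyl oxygen.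

Reaction energies are differences between the separate, relaxed molecules of the two sides; one set of geometries, optimised at B3LYP-D3(BJ)/def2-SVP, serves both levels; the energies are electronic, in the gas phase. This step's reaction energy reads -24.3 kcal/mol at B3LYP-D3(BJ)/def2-SVP and -31.9 kcal/mol at B3LYP-D3(BJ)/def2-TZVP; the shift is -7.6 kcal/mol. Within the class, over 47 counted steps, the median shift is -7.0 kcal/mol, with eight of ten between -7.6 kcal/mol and -5.8 kcal/mol; this step, not one of those counted, lies at the lower end of that span. For a further step in this class, its reaction energy at B3LYP-D3(BJ)/def2-SVP less 7.0 kcal/mol stands for the one at B3LYP-D3(BJ)/def2-TZVP, give or take 1.2 kcal/mol, as far as that span reaches from the median; the margin is on the shift between the two levels alone, not on how accurate either level is. Applied to this step, the rule turns -24.3 kcal/mol into -31.3 kcal/mol (less 7.0 kcal/mol); at B3LYP-D3(BJ)/def2-TZVP the calculation gives -31.9 kcal/mol; the two values lie 0.6 kcal/mol apart, inside the margin; taken over unchanged, the value at B3LYP-D3(BJ)/def2-SVP would lie 7.6 kcal/mol from the one at B3LYP-D3(BJ)/def2-TZVP.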